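Notes to self, for later use. What the forecaster could see: the structures, the bonds that change, the level, the medium and what was asked. What it could not see: any number from the calculation.

The drawn step is `CC(=O)[N-:9]/[N+:3](C)=[N:7]/C.C[C:8]([N+](=O)[O-])=[CH2:4]>>CC(=O)[N:9]1[N:3](C)[N:7](C)[CH2:4][C@@:8]1(C)[N+](=O)[O-]`. The step drawn here, read from left to right, is a 1,3-dipolar cycloaddition of an azimine to an alkene. Partner A is `C/[N:7]=[N+:3](\C)[N-:9]C(C)=O`, which bears N3, N7 and N9, and partner B is `[CH2:4]=[C:8](C)[N+](=O)[O-]`, which bears C4 and C8.

Reading the structures: N9 carries the acetyl group and the formal negative charge, N3 is the middle atom with a methyl group and the formal positive charge, and N7 is the far end with its own methyl group. C4 is the methylene end of the alkene, and C8 bears a methyl group and the nitro group. Two bonds form, N7-C4 and N9-C8. N7-N3 and C4-C8, drawn double on the left, drop to single bonds. The product is a five-membered ring with three nitrogens in a row.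

The forecaster reasoned that the nitro group would polarize the alkene and that C4 would be the electrophilic end. It judged partner A electron rich and expected it to push electrons into partner B. The forecaster expected the N7 lone pair to be the better donor and C4 to be the better acceptor, so N7-C4 should be the shorter of the forming bonds at the transition state. It reasoned that the N9 lone pair would be delocalized onto the acetyl carbonyl and that C8 would be reluctant to accept a bond until the nitro group had taken up charge, so N9-C8 should stay long. The forecaster concluded from the match of donor and acceptor that the barrier above the complex of the partners should stay below that of unactivated partners. The forecaster concluded that the transition state should sit early on the path, with the ring still open at the C8 end.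

Now the calculation. It locates a saddle point with a single imaginary frequency of 375i cm-1. Of the stretching of the two forming bonds in the imaginary mode, N7-C4 makes up 94%. The optimised structure has N7-C4 measuring 1.87 Å at the transition state. The forecast of 2.12 Å for N7-C4 is 0.25 Å longer than the calculated value. At the other terminus, the same structure shows N9-C8 measuring 2.47 Å. The forecast of 2.55 Å for N9-C8 is 0.08 Å longer than the calculated value and counts as a hit. For scale, the path ends with N7-C4 measuring 1.45 Å at the product end of the path and N9-C8 measuring 1.45 Å.

Next, how far the bonds have come. By bond order is meant the Wiberg bond order in the IAO basis, by charge the IAO charge, at B3LYP-D3(BJ)/def2-SVP. The bond order of N7-C4 at the transition state, 0.52, is larger than that of N9-C8, 0.16. Within the partners, the saddle point carries an N7-N3 bond order of 1.28 at the transition state and a C4-C8 bond order of 1.37. N7-C4 has made 51% of its change in bond order, and N9-C8 has made 15% of its change in bond order. The two forming bonds have made 33% of their change in bond order on average. The same geometry has a synchronicity of 0.45 at the transition state. On where this point sits along the path: the blind forecast that the transition state would be early holds: this is an early transition state. Along the path N9-C8 lags behind N7-C4. The path runs in two stages through a single transition state, with no minimum between them.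

Then the orbitals of the separate partners. The gap from the HOMO of partner A to the LUMO of partner B at B3LYP-D3(BJ)/def2-SVP, 3.9 eV, is smaller than the gap from the HOMO of partner B to the LUMO of partner A at B3LYP-D3(BJ)/def2-SVP, 6.0 eV.

Energies now. Unless something else is named, an energy here is a free energy (harmonic, 1 M) at ωB97X-D/def2-TZVP on geometries from B3LYP-D3(BJ)/def2-SVP in the gas phase, and a barrier is counted from the complex of the two partners. What does it take to bring the partners to the saddle point? The electronic distortion energy of partner B at B3LYP-D3(BJ)/def2-SVP in the gas phase, 12.6 kcal/mol, is larger than that of partner A, 4.6 kcal/mol. Opposite that cost stands an electronic interaction energy of -20.7 kcal/mol between the two distorted partners at the transition state at B3LYP-D3(BJ)/def2-SVP in the gas phase. Across the whole step, the calculation has a -21.8 kcal/mol reaction energy in free energy (harmonic, 1 M) between the minima at the two ends of the path at ωB97X-D/def2-TZVP//B3LYP-D3(BJ)/def2-SVP in the gas phase. The height of the step remains, and here the calculation arrives at a barrier in free energy (harmonic, 1 M) above the complex of the two partners at ωB97X-D/def2-TZVP//B3LYP-D3(BJ)/def2-SVP in the gas phase that comes to 18.0 kcal/mol. The blind forecast of 17.0 kcal/mol for the barrier in free energy (harmonic, 1 M) above the complex of the two partners at ωB97X-D/def2-TZVP//B3LYP-D3(BJ)/def2-SVP in the gas phase lies 1.0 kcal/mol under the calculated value and counts as a hit.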